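Frontier orbital energies open the reading of this step, `C[C:7]#[N+:6][N-:2]c1ccccc1.COC(=O)[C:4]#[N:8]>>COC(=O)[c:4]1[n:2](-c2ccccc2)[n:6][c:7](C)[n:8]1`. Partner A is `C[C:7]#[N+:6][N-:2]c1ccccc1`, which bears N2, N6 and C7, and partner B is `COC(=O)[C:4]#[N:8]`, which bears C4 and N8. For partner A, the calculation places the HOMO of partner A at -5.4 eV at B3LYP-D3(BJ)/def2-SVP and the LUMO of partner A at -1.0 eV at B3LYP-D3(BJ)/def2-SVP. Partner B has the HOMO of partner B at -8.9 eV at B3LYP-D3(BJ)/def2-SVP and the LUMO of partner B at -2.1 eV at B3LYP-D3(BJ)/def2-SVP. Which filled orbital lies closest to which empty one across the pair? The gap from the HOMO of partner A to the LUMO of partner B at B3LYP-D3(BJ)/def2-SVP, 3.3 eV, is smaller than the gap from the HOMO of partner B to the LUMO of partner A at B3LYP-D3(BJ)/def2-SVP, 7.9 eV.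

The step drawn here, read from left to right, is a 1,3-dipolar cycloaddition of a nitrile imine to a cyano group. Now the drawn structures. Two bonds form, C7-N8 and N2-C4, and the product holds a five-membered ring of N2, N6, C7, N8 and C4. The phenyl ring stands on N2, the methyl group on C7 and the ester group on C4. N6 links N2 to C7. How long are the new bonds at the transition state, and how far has each come? Which partner gives electrons? What does it cost to bend each partner into shape? How high is the climb, and where does the step end?

The optimised saddle point carries a single imaginary frequency of 321i cm-1. Its new bonds stand with C7-N8 at 2.11 Å and N2-C4 at 2.30 Å at the transition state. For comparison, the finished ring has C7-N8 at 1.36 Å at the product end of the path and N2-C4 at 1.37 Å. By bond order is meant the Wiberg bond order in the IAO basis, by charge the IAO charge, at B3LYP-D3(BJ)/def2-SVP. C7-N8 has made 21% of its change in bond order at the transition state, and N2-C4 has made 15% of its change in bond order. On average the two forming bonds stand at 18% of their change in bond order, and this is an early transition state. The two bonds drawn triple in the reactants show a bond order of 2.13 for C7-N6 at the transition state and a bond order of 2.60 for N8-C4. The path runs in one stage.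

Now the electrons. On partner A, N2 goes from -0.30 e on N2 at the reactant end of the path to -0.24 e on N2 at the transition state. On partner B, N8 goes from -0.21 e on N8 at the reactant end of the path to -0.25 e on N8 at the transition state.

Next comes the energy, and with it the setting. The setting, unless another is named: free energy (harmonic, 1 M), ωB97M-V/def2-TZVP//B3LYP-D3(BJ)/def2-SVP, the gas phase, with a barrier measured from the separated molecules. As for the price of bending, the electronic distortion energy of partner A at B3LYP-D3(BJ)/def2-SVP in the gas phase, 13.5 kcal/mol, is larger than that of partner B, 2.4 kcal/mol. Against that bill stands an electronic interaction energy of -19.3 kcal/mol between the two distorted partners at the transition state at B3LYP-D3(BJ)/def2-SVP in the gas phase. The calculation gives a barrier that comes to 11.9 kcal/mol above the separated molecules, in free energy (harmonic, 1 M) at ωB97M-V/def2-TZVP//B3LYP-D3(BJ)/def2-SVP in the gas phase. The step ends with a -70.3 kcal/mol reaction energy between the separate, relaxed molecules of the two sides, in free energy (harmonic, 1 M) at ωB97M-V/def2-TZVP//B3LYP-D3(BJ)/def2-SVP in the gas phase.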